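Look at the two partners as drawn and see what sits on the atoms that will react. The first partner is `O=C1CC[N+:5](=[CH2:2])[N-:9]1`: C2 is a methylene end on N5, N5 carries the formal positive charge, and N9, with the formal negative charge, is bonded to the carbonyl carbon. The alkyne is `C[C:6]#[C:7]c1ccc(F)cc1`, with a methyl group on C6 and a 4-fluorophenyl ring on C7. What do we change? Only the group on C7: the other member carries a pentafluorophenyl ring there, as in `C[C:6]#[C:7]c1c(F)c(F)c(F)c(F)c1F`. That change sits directly on an atom of a new bond, and C6 stands next to it. The whole step for the 4-fluorophenyl member is `O=C1CC[N+:5](=[CH2:2])[N-:9]1.C[C:6]#[C:7]c1ccc(F)cc1>>C[C:6]1=[C:7](c2ccc(F)cc2)[CH2:2][N:5]2CCC(=O)[N:9]21`. Two bonds form, C2-C7 and N9-C6, while C2-N5 drops to a single bond and C6-C7 drops from a triple to a double bond.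

What would you expect from these structures alone? The forecaster reasoned that a pentafluorophenyl group would withdraw electrons more strongly than a 4-fluorophenyl group. It expected the stronger pull to lower the empty orbital of the alkyne and tighten the match with the filled orbital of the first partner. The forecaster expected the pentafluorophenyl alkyne to have the lower barrier and put a figure on the gap.

Energies are given in electronic energy at ωB97M-V/def2-TZVP//B3LYP-D3(BJ)/def2-SVP in the gas phase and a barrier is counted from the complex of the two partners, unless something else is named. The blind forecast that the pentafluorophenyl member would have the lower barrier holds: the barrier in electronic energy above the complex of the two partners at ωB97M-V/def2-TZVP//B3LYP-D3(BJ)/def2-SVP in the gas phase for the pentafluorophenyl member, 17.5 kcal/mol, is lower than that for the 4-fluorophenyl member, 20.2 kcal/mol. Now the size of the gap. The blind forecast of 3.0 kcal/mol for the gap by which the pentafluorophenyl member would lie below the other, both barriers taken in electronic energy above the complex of the two partners at ωB97M-V/def2-TZVP//B3LYP-D3(BJ)/def2-SVP in the gas phase, came out 0.3 kcal/mol too large, which counts as a hit. How do the two barriers stand, counted from one member to the other? The barrier in electronic energy above the complex of the two partners at ωB97M-V/def2-TZVP//B3LYP-D3(BJ)/def2-SVP in the gas phase of the 4-fluorophenyl member lies 2.7 kcal/mol above that of the pentafluorophenyl member.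

Now open up each transition state and take the bonds one at a time. By bond order is meant the Wiberg bond order in the IAO basis, by charge the IAO charge, at B3LYP-D3(BJ)/def2-SVP. You start at the changed carbon, with C2-C7. In the calculation you find C2-C7 at 2.17 Å and N9-C6 at 2.30 Å at the transition state of the 4-fluorophenyl member, and beside it C2-C7 at 2.19 Å and N9-C6 at 2.23 Å at the transition state of the pentafluorophenyl member. The two members are about the same in the C2-C7 distance, the charge on C2, the charge on N9 and the charge on C7, all at the transition state. Then you move to the methyl-bearing end of the triple bond, to N9-C6. N9-C6 at the transition state of the 4-fluorophenyl member, 2.30 Å, is longer than that bond at the transition state of the pentafluorophenyl member, 2.23 Å. What charge do you see on C6, the carbon in that bond? The charge on C6 at the transition state of the 4-fluorophenyl member, 0.03 e, is more negative than that at the transition state of the pentafluorophenyl member, 0.06 e. And where on the path do these saddle points sit? The transition state is early in both members. Where does the step end, once both bonds have formed? The reaction energy in electronic energy between the minima at the two ends of the path at ωB97M-V/def2-TZVP//B3LYP-D3(BJ)/def2-SVP in the gas phase for the pentafluorophenyl member, -50.7 kcal/mol, is lower than that for the 4-fluorophenyl member, -48.3 kcal/mol.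

Does the N9-C6 distance at the transition state go along with the barrier here?

In this pair the lower barrier in electronic energy above the complex of the two partners at ωB97M-V/def2-TZVP//B3LYP-D3(BJ)/def2-SVP in the gas phase goes with the shorter N9-C6 distance at the transition state.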